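`Nc1[n:4][cH:6][o:9][cH:3]1`

Two bonds carry the skeletal change: C3-N4 forms and C3-O9 breaks. In the reactant `Nc1[n:4][cH:6][o:9][cH:3]1`, a ring of five atoms holds O9 between C3 and C6, and N4 between C6 and the carbon that bears the amino group. That same carbon is the ring neighbour of C3. Joining C3 to N4 therefore closes a ring of three atoms, made of C3, N4 and the amino-bearing carbon. Once O9 is released from C3, it remains attached to C6 alone. In the product `NC1=[CH:3][N:4]1[CH:6]=[O:9]` the O9-C6 bond rises to a double bond and the C6-N4 bond drops to a single bond, so that C6 and O9 end as a formyl group on N4. At the saddle point the reacting atoms C3, N4, C6 and O9 form a ring of four atoms.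

The whole reaction reads `Nc1[n:4][cH:6][o:9][cH:3]1>>NC1=[CH:3][N:4]1[CH:6]=[O:9]`. How high is the saddle point above the reactant, and where does the product lie? An energy needs a convention, and it is this: barriers are counted from the minimum at the reactant end of the path; unless something else is named they are given in electronic energy, in the gas phase, at B3LYP-D3(BJ)/def2-SVP. On the optimised structures the calculation gives a barrier of 77.8 kcal/mol in electronic energy above the minimum at the reactant end of the path at B3LYP-D3(BJ)/def2-SVP in the gas phase. For the product side it gives a reaction energy of 70.2 kcal/mol in electronic energy between the minima at the two ends of the path at B3LYP-D3(BJ)/def2-SVP in the gas phase.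

How much do these two numbers move when other levels are applied to the same set of optimised structures? The same functional stripped of its dispersion term comes next, and the calculation gives a barrier of 78.1 kcal/mol in electronic energy above the minimum at the reactant end of the path at B3LYP/def2-SVP//B3LYP-D3(BJ)/def2-SVP in the gas phase. Going from B3LYP-D3(BJ)/def2-SVP to B3LYP/def2-SVP//B3LYP-D3(BJ)/def2-SVP, in electronic energy in the gas phase, moves the barrier, counted from the minimum at the reactant end of the path, by 0.4 kcal/mol, which counts as about the same. The reaction energy is evaluated likewise, and the calculation gives a reaction energy of 70.0 kcal/mol in electronic energy between the minima at the two ends of the path at B3LYP/def2-SVP//B3LYP-D3(BJ)/def2-SVP in the gas phase.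

The remaining two levels change both the functional and the basis set. With the next functional the calculation gives a barrier of 84.6 kcal/mol in electronic energy above the minimum at the reactant end of the path at M06-2X/def2-TZVP//B3LYP-D3(BJ)/def2-SVP in the gas phase. Going from B3LYP-D3(BJ)/def2-SVP to M06-2X/def2-TZVP//B3LYP-D3(BJ)/def2-SVP, in electronic energy in the gas phase, raises the barrier, counted from the minimum at the reactant end of the path, by 6.9 kcal/mol. Beside this barrier the calculation gives a reaction energy of 68.4 kcal/mol in electronic energy between the minima at the two ends of the path at M06-2X/def2-TZVP//B3LYP-D3(BJ)/def2-SVP in the gas phase.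

What does the remaining functional give for the same two quantities? For the climb the calculation gives a barrier of 81.9 kcal/mol in electronic energy above the minimum at the reactant end of the path at ωB97M-V/def2-TZVP//B3LYP-D3(BJ)/def2-SVP in the gas phase. For the two end points it gives a reaction energy of 69.6 kcal/mol in electronic energy between the minima at the two ends of the path at ωB97M-V/def2-TZVP//B3LYP-D3(BJ)/def2-SVP in the gas phase. Going from B3LYP-D3(BJ)/def2-SVP to ωB97M-V/def2-TZVP//B3LYP-D3(BJ)/def2-SVP, in electronic energy in the gas phase, raises the barrier, counted from the minimum at the reactant end of the path, by 4.2 kcal/mol.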